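`C/[CH:6]=[CH:1]/[CH2:8][O:5]/[CH:9]=[CH:4]\CC#N`

I start with the bonds. C4-C6 forms. O5-C8 breaks. Those are the two events that the drawn structures demand, and I write them down against the starting material `C/[CH:6]=[CH:1]/[CH2:8][O:5]/[CH:9]=[CH:4]\CC#N`.

Now I follow the chain. O5 is joined to C8 on one side and to C9 on the other. C9 carries a double bond to C4. C8 is joined to C1, and C1 carries a double bond to C6. Six atoms, then, run from C4 through C9, O5, C8 and C1 to C6. The two ends of that chain are the atoms that must meet.

What happens to the bonds in between? C9-O5 rises to a double bond, and that gives the aldehyde group. C8-C1 rises to a double bond, and that gives the vinyl group. C4-C9 drops to a single bond. C1-C6 drops to a single bond. I arrive at `C[C@H:6]([CH:1]=[CH2:8])[C@H:4](CC#N)[CH:9]=[O:5]`, with the methyl group on C6 and the cyanomethyl group on C4, and both carbons are now stereocentres.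

At the saddle point the reacting atoms form a ring of six atoms, and the calculation finds it in the boat shape. I accept that and move on.

Now I need an energy. How high is the barrier, and how far does the number depend on the level that is asked? The convention comes before any number: what follows is electronic energy at B3LYP-D3(BJ)/def2-SVP in the gas phase wherever nothing else is named, with each barrier counted from the reactant at its lowest located minimum.

For the climb at the level of the geometry I get a 29.7 kcal/mol barrier in electronic energy above the reactant at its lowest located minimum at B3LYP-D3(BJ)/def2-SVP in the gas phase. What lies on the other side? The product gives a reaction energy in electronic energy between the separate, relaxed molecules of the two sides at B3LYP-D3(BJ)/def2-SVP in the gas phase that comes to -14.0 kcal/mol.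

I keep these structures and ask the other levels, one name at a time. I take the one with the related name next, and it returns a 32.1 kcal/mol barrier in electronic energy above the reactant at its lowest located minimum at B3LYP/6-31G(d)//B3LYP-D3(BJ)/def2-SVP in the gas phase. As a shift, set against B3LYP-D3(BJ)/def2-SVP, B3LYP/6-31G(d)//B3LYP-D3(BJ)/def2-SVP raises the barrier, counted from the reactant at its lowest located minimum, by 2.4 kcal/mol, both in electronic energy in the gas phase. Its answer for the two sides is a reaction energy in electronic energy between the separate, relaxed molecules of the two sides at B3LYP/6-31G(d)//B3LYP-D3(BJ)/def2-SVP in the gas phase that comes to -12.0 kcal/mol.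

The next name gives me a 33.8 kcal/mol barrier in electronic energy above the reactant at its lowest located minimum at PBE0-D3(BJ)/def2-SVP//B3LYP-D3(BJ)/def2-SVP in the gas phase. Here, set against B3LYP-D3(BJ)/def2-SVP, PBE0-D3(BJ)/def2-SVP//B3LYP-D3(BJ)/def2-SVP raises the barrier, counted from the reactant at its lowest located minimum, by 4.1 kcal/mol, both in electronic energy in the gas phase. Across the step it yields a reaction energy in electronic energy between the separate, relaxed molecules of the two sides at PBE0-D3(BJ)/def2-SVP//B3LYP-D3(BJ)/def2-SVP in the gas phase that comes to -14.9 kcal/mol.

One name is left, and with it comes a 37.5 kcal/mol barrier in electronic energy above the reactant at its lowest located minimum at ωB97X-D/def2-SVP//B3LYP-D3(BJ)/def2-SVP in the gas phase. For the two sides I note a reaction energy in electronic energy between the separate, relaxed molecules of the two sides at ωB97X-D/def2-SVP//B3LYP-D3(BJ)/def2-SVP in the gas phase that comes to -16.1 kcal/mol. As for the shift, set against B3LYP-D3(BJ)/def2-SVP, ωB97X-D/def2-SVP//B3LYP-D3(BJ)/def2-SVP raises the barrier, counted from the reactant at its lowest located minimum, by 7.8 kcal/mol, both in electronic energy in the gas phase.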